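Look at the groups before anything moves, and start with the three-nitrogen chain `COC(=O)[N-:8]/[N+:7](C)=[N:1]/C`. What sits on N8? A methoxycarbonyl group, joined through its carbonyl carbon, and N8 carries the formal negative charge. What sits on N7? A methyl group, and N7 carries the formal positive charge. And on N1, at the other end of the chain? Another methyl group, and as drawn N1 is tied to N7 by a double bond. You therefore have two different chain ends: one nitrogen with a methyl group, the other with a carbonyl group next to it.

Now take the partner, `C1[CH:2]=[CH:5]1`, which is cyclopropene. Its double bond is C2-C5. Each of those two carbons bears one hydrogen, and both are bonded to a methylene carbon. Count the ring and you get three atoms.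

Here is the whole step as drawn: `COC(=O)[N-:8]/[N+:7](C)=[N:1]/C.C1[CH:2]=[CH:5]1>>COC(=O)[N:8]1[N:7](C)[N:1](C)[C@H:2]2C[C@@H:5]12`.

The step drawn here, read from left to right, is a 1,3-dipolar cycloaddition of an azimine to an alkene.

Which bonds have to form? Go through the two sides atom by atom. On the right, N1 is bonded to C2 and N8 is bonded to C5. So N1-C2 forms and N8-C5 forms: two new bonds, one at each end of the chain. What becomes of the double bonds? N1-N7 drops to a single bond, and C2-C5 drops to a single bond. N7-N8 is drawn as a single bond on both sides of the arrow, and in the drawing no bond breaks. The formal charges on N7 and N8 are gone from the product, `COC(=O)N1[C@@H]2C[C@@H]2N(C)N1C`.

What ring have you got on the right? The chain of three nitrogens closes through C5 and C2 to a five-membered ring. The three-membered ring is still there with its methylene carbon, and the two rings share the bond between C2 and C5. Each group stays on its atom: the methoxycarbonyl group on N8, one methyl group on N7, the other on N1, and one hydrogen each on C2 and C5.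

At the saddle point the reacting atoms form a ring of five atoms, and the shape is exo.

Counted from the complex of the two partners, the energies are electronic, at B3LYP-D3(BJ)/def2-SVP in the gas phase; how far a bond has come is measured by the share made of its change in Wiberg bond order from end to end of the path. 5.6 kcal/mol up to the saddle point, -54.6 kcal/mol from end to end of the path. The saddle point has N1-C2 at 2.21 Å (bond order 0.28) and N8-C5 at 2.33 Å (bond order 0.23). The 45 steps of its class, computed alike, have a median of 39% for how far the two forming bonds have come at the saddle point, and eight of ten lie between 35% and 41%; here it is 25% on the mean: this step lies under the lower end of that span. Up to a reaction energy of -26.9 kcal/mol, their median, these steps make up the more downhill half, with saddle points at a median of 38%; the other half at 40%: in this class the bonds have come less far at the saddle points of the more downhill steps; this step is of the more downhill half. Beside two other classes computed alike, from the most downhill on, each with its median reaction energy and the median of how far the bonds have come at its saddle points: 273 steps of the kind a 1,3-dipolar cycloaddition of a nitrile imine to an alkene: -56.0 kcal/mol, 23%; this step's own class, 45 steps: -26.9 kcal/mol, 39%; 42 steps of the kind a Chugaev elimination: +2.6 kcal/mol, 45%.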